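`CC[N:9]=[N+:4]=[N-:8].C[C:1](C)=[CH:5]OC(F)(F)F`

We have two bonds to make, N9-C5 and N8-C1, and here is the whole reaction on the board: `CC[N:9]=[N+:4]=[N-:8].C[C:1](C)=[CH:5]OC(F)(F)F>>CC[N:9]1[N:4]=[N:8][C:1](C)(C)[C@H:5]1OC(F)(F)F`. As drawn, from left to right, this step is a 1,3-dipolar cycloaddition of an azide to an alkene.

Let us read the drawing atom by atom, unhurried. On the azide side the chain runs N9, N4, N8: N9 carries the ethyl group, N4 stands in the middle with the formal positive charge, and N8 is the terminal nitrogen with the formal negative charge. On the other side C1 and C5 share the double bond. C1 carries two methyl groups and has no hydrogen; C5 carries one hydrogen and the trifluoromethoxy group.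

Now we connect them. In the drawn product N9 is bonded to C5 and N8 to C1, and those two links close a ring of five atoms: N9, N4, N8, C1 and C5. The ethyl group stays on N9, the two methyl groups stay on C1, and the trifluoromethoxy group stays on C5. Nothing in the drawing breaks outright. C5-C1 drops to a single bond, and N9-N4 drops to a single bond. The ring as drawn carries no formal charge.

We need two conventions on the board before we walk the path. One concerns the energies: here the level is B3LYP-D3(BJ)/def2-SVP in the gas phase, energies are told in electronic energy and a barrier is measured from the complex of the two partners, save where something else is named. The other concerns the bonds. Bond orders are Wiberg bond orders in the IAO basis. Along the path the bonds change in one stage.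

Let us put our fingers on N9-C5 and N8-C1 and look at them: the point at 24% of the stretch of the path in which the bonds change has an electronic energy at B3LYP-D3(BJ)/def2-SVP in the gas phase of 19.9 kcal/mol above the complex of the two partners, with 2.30 Å for N9-C5 (bond order 0.17), 2.28 Å for N8-C1 (0.19).

Where on the path does the transition state lie? 39% of the stretch of the path in which the bonds change lies before the transition state.

How high does it stand? The calculation finds a barrier of 22.1 kcal/mol in electronic energy above the complex of the two partners at B3LYP-D3(BJ)/def2-SVP in the gas phase. Beside it stands a barrier of 26.4 kcal/mol in electronic energy above the complex of the two partners at ωB97M-V/def2-TZVP//B3LYP-D3(BJ)/def2-SVP in the gas phase.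

How far have the two new bonds come at the transition state? At the transition state the two forming bonds stand, on average, at 34% of their change in bond order; under 40% counts as early and over 60% as late, so it is early; the per cent of the stretch measures something else, the place on the way.

We walk on along the path and look again at C5 with N9 and at C1 with N8: the point at 49% of the stretch of the path in which the bonds change has an electronic energy at B3LYP-D3(BJ)/def2-SVP in the gas phase of 20.9 kcal/mol above the complex of the two partners, with 2.07 Å for N9-C5 (bond order 0.44), 2.01 Å for N8-C1 (0.49). The path goes on beyond the point at 49% of that stretch: the energy there is still 46.2 kcal/mol above the minimum at the product end of the path. The two ends of the path are joined by a -25.3 kcal/mol reaction energy in electronic energy between the minima at the two ends of the path at B3LYP-D3(BJ)/def2-SVP in the gas phase.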